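Student: In `CCOC(=O)[C@H]1C=CC=CC1`, how does the hydrogen on the ester-bearing carbon get to the other end of the diene, and how high is the barrier?

Tutor: Start with what the drawing tells you. With labels the reaction is `CCOC(=O)[C@@H:9]1C[CH:3]=[CH:5][CH:7]=[CH:2]1>>CCOC(=O)[C:9]1=[CH:2][CH:7]=[CH:5][CH2:3]C1`. The molecule is a ring of six carbons. C9 is a saturated ring carbon, and it carries two things that matter to us: the ethyl ester group and the hydrogen H9. On one side C9 is joined to C2, where the diene begins. The diene runs through C2, C7, C5 and C3, drawn with double bonds C2-C7 and C5-C3. Beyond C3 comes an unlabelled methylene carbon, and that one leads back to C9.

Now compare with the product `CCOC(=O)[C:9]1=[CH:2][CH:7]=[CH:5][CH2:3]C1`. H9-C9 breaks and H9-C3 forms. C9-C2 rises to a double bond, and so does C7-C5. C2-C7 drops to a single bond, and C5-C3 drops to a single bond too. The diene has moved one position round the ring, so the new double bond at C9 stands next to the ester carbonyl. In the transition state the ester carbonyl is s-trans to the forming C9-C2 double bond.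

What would someone say who sees only these drawings? The forecaster reasoned that the ring already keeps the two ends of the diene system in reach of one another, so that the hydrogen could pass directly from one end carbon to the other. It pictured the migrating hydrogen about midway between its two carbons at the top of the path. The forecaster concluded that loss of the old bond and gain of the new one would happen in one motion. With the hydrogen shared evenly, the saddle point was expected to be central. The forecaster thought that no intermediate would interrupt the path, so that a single stage through one saddle point should be all. For the ester, the forecaster assumed only a slight help through conjugation with the developing double bond, and the barrier was expected to be high yet reachable.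

Now we walk along the computed path. Two conventions before anything else: unless something else is named, an energy here is an electronic energy at B3LYP-D3(BJ)/def2-SVP in the gas phase, and a barrier is counted from the minimum at the reactant end of the path. Also, by bond order is meant the Wiberg bond order in the IAO basis, by charge the IAO charge.

Watch H9 and its two carbon partners at the top of the path: at 51% of the stretch of the path in which the bonds change the electronic energy at B3LYP-D3(BJ)/def2-SVP in the gas phase is 38.7 kcal/mol above the minimum at the reactant end of the path, with H9-C3 at 1.54 Å (bond order 0.42), H9-C9 at 1.51 Å (0.43). As for the location of the saddle point, the transition state comes at 51% of the stretch of the path in which the bonds change. The blind forecast that the transition state would be central holds: judged by how far the bond changes have come, the transition state is central.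

Then comes the question of sequence for the two bonds to hydrogen. In the calculation H9-C9 reaches half of its change at 50% of the stretch of the path in which the bonds change, and H9-C3 reaches half of its change at 54% of that stretch. The blind forecast that the two bonds would change together along the path holds: along the path H9-C9 and H9-C3 change together.

Next look at the product end, where H9 has settled on its new carbon: at 100% of the stretch of the path in which the bonds change the electronic energy at B3LYP-D3(BJ)/def2-SVP in the gas phase is 11.5 kcal/mol above the minimum at the reactant end of the path, with H9-C3 at 1.13 Å (bond order 0.87), H9-C9 at 2.09 Å (0.04). On the number of stages, the blind forecast that the path would run in one stage holds: the path runs in one stage.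

That leaves your second question, the height. The path has a barrier in electronic energy above the minimum at the reactant end of the path at B3LYP-D3(BJ)/def2-SVP in the gas phase that comes to 38.7 kcal/mol. A single-point energy on the same geometries yields a barrier in electronic energy above the minimum at the reactant end of the path at ωB97M-V/def2-TZVP//B3LYP-D3(BJ)/def2-SVP in the gas phase that comes to 41.2 kcal/mol. Regarding the height of the climb, the blind forecast of 38.0 kcal/mol for the barrier in electronic energy above the minimum at the reactant end of the path at B3LYP-D3(BJ)/def2-SVP in the gas phase came out 0.7 kcal/mol too low, which counts as a hit.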